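What has to be known is the drawing itself: `C(=O)(/C=C/C=C/c1cnccc1)/[CH:1]=[CH:4]/c1cccnc1.[CH:7]1=[CH:9][CH:8]=[CH:3]C1.c1ccc(cc1)Nc1c(=O)c(=O)c1Nc1ccccc1>>O=C(/C=C/C=C/c1cccnc1)[C@@H:1]1[C@@H:4](c2cccnc2)[C@@H:3]2[CH:8]=[CH:9][C@H:7]1C2.c1ccccc1Nc1c(c(c1=O)=O)Nc1ccccc1`. At first sight the forecaster thought that the cyclopentadiene would add across the alkene next to the ketone in one concerted but uneven event. What can be read off the drawing? C4-C3 and C1-C7 form, and the diphenylsquaramide stands unchanged on both sides. C3 and C7 are the ends of the diene in the cyclopentadiene, C1 carries the ketone, and C4 carries a pyridine ring. As drawn, the step is a Diels-Alder reaction of an unsaturated carbonyl compound with a thiourea or squaramide beside it.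

Which of the two contacts should be the tighter one? From the structures one would expect the ketone to polarize the alkene, with C4 as the electrophilic end. The forecaster reasoned that the squaramide would strengthen this polarization if it sat on the carbonyl. The forecaster concluded that C4-C3 should be the shorter forming bond at the transition state. The forecaster thought that the pyridine ring on C4 would work slightly the other way, so the imbalance should stay moderate.

What about the height of the barrier? The forecaster pictured a simple enone with cyclopentadiene as the reference case. The aryl group on the beta carbon should lose conjugation with the alkene and raise the barrier. Activation of the carbonyl by the squaramide should lower it by a similar or slightly larger amount. The forecaster reasoned that the two effects would nearly balance.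

Now each of these needs a number. The origin of the energies and geometries is the neural network potential OrbMol v2. The potential stands in for ωB97M-V/def2-TZVPD. Energies and geometries both include a correction from a small network trained on like steps at the potential's target DFT level. Throughout, the zero is the minimum on the reactant side, with gas-phase electronic energy; in that minimum the molecules form one complex.

How close are C4 and C3 in the saddle point? The optimised structure has C4-C3 measuring 2.06 Å in the transition structure. The guess of 2.10 Å for C4-C3 was 0.04 Å too long. And the other contact? The same structure has C1-C7 of length 2.40 Å in the transition state. The forecast of 2.40 Å for C1-C7 turned out right to the printed digit. For comparison, the product has C4-C3 measuring 1.57 Å at the end of the path and a C1-C7 distance of 1.57 Å at the path's product end.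

Distances alone leave open how much bonding stands in those contacts. Here bond orders are of Wiberg's kind, taken from GFN2-xTB. The saddle point has C4-C3 with a bond order of 0.40 in the transition structure and C1-C7 with a bond order of 0.22. What has happened to the alkene carbons of the ketone arm? That part of the structure shows C1-C4 with a bond order of 1.39. And the ring of the diene? Its carbons show C3-C8 with a bond order of 1.41, C8-C9 with a bond order of 1.40 and C9-C7 with a bond order of 1.50.

Two energies remain to be asked for. How do the two sides of the step compare? The computation gives an energy change of -18.7 kcal/mol from one end of the path to the other, where the products stay together as one complex. And how high is the climb? This step has a barrier that comes to 17.3 kcal/mol. The blind forecast of 16.0 kcal/mol for the barrier proved 1.3 kcal/mol too low. The barrier counts from one conformer and arrangement of the partners, and a lower one may exist. A hydrogen bond that is not drawn joins a hydrogen on nitrogen of the diphenylsquaramide to a carbonyl oxygen at all three points. The carbonyl group on the alkene lies under the diene (endo), and the other approach is not told here.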